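Look at the two molecules before you think about any energy. The diene is `Br[c:2]1[cH:5][cH:3]o[cH:9]1`, a five-membered ring with one oxygen. That oxygen is bonded to both C3 and C9. Bromine sits on C2, the direct neighbour of C9, while C5 and C3 bear only hydrogen. The partner is `COC(=O)[CH:8]=[CH2:4]`: the methyl ester group hangs on C8, and C4 is a plain methylene end.

What has to happen to reach `COC(=O)[C@H:8]1[C@H:9]2O[C@H:3]([CH:5]=[C:2]2Br)[CH2:4]1`? Two new bonds: C3-C4 forms and C9-C8 forms. Inside the old ring C3-C5 drops to a single bond, C2-C9 drops to a single bond, and C5-C2 rises to a double bond. In the alkene C4-C8 drops to a single bond. Note who meets whom: the carbon with the ester group joins the carbon next to the bromine. At the saddle point the reacting atoms form a ring of six atoms, and the arrangement is exo, with the acrylate s-cis. The saddle point and the minima on both sides were optimised at B3LYP-D3(BJ)/def2-SVP, and the other levels are single points on those structures.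

Now the questions. How high is the barrier, and how much does the number depend on the level you name with it? You need a convention before any energy: unless something else is named, an energy here is an electronic energy at B3LYP-D3(BJ)/def2-SVP in the gas phase, and a barrier is counted from the separated molecules.

With the geometry's own level you get a barrier of 14.6 kcal/mol in electronic energy above the separated molecules at B3LYP-D3(BJ)/def2-SVP in the gas phase. What do the others say? Take them one by one. You find a barrier of 22.2 kcal/mol in electronic energy above the separated molecules at B3LYP/6-31G(d)//B3LYP-D3(BJ)/def2-SVP in the gas phase. Next comes a barrier of 13.2 kcal/mol in electronic energy above the separated molecules at PBE0-D3(BJ)/def2-TZVP//B3LYP-D3(BJ)/def2-SVP in the gas phase. The remaining single point yields a barrier of 16.9 kcal/mol in electronic energy above the separated molecules at ωB97X-D/def2-SVP//B3LYP-D3(BJ)/def2-SVP in the gas phase.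

And the reaction energy? The optimisation level has a reaction energy of -12.7 kcal/mol in electronic energy between the separate, relaxed molecules of the two sides at B3LYP-D3(BJ)/def2-SVP in the gas phase. Then you read a reaction energy of -6.9 kcal/mol in electronic energy between the separate, relaxed molecules of the two sides at B3LYP/6-31G(d)//B3LYP-D3(BJ)/def2-SVP in the gas phase. After it stands a reaction energy of -18.6 kcal/mol in electronic energy between the separate, relaxed molecules of the two sides at PBE0-D3(BJ)/def2-TZVP//B3LYP-D3(BJ)/def2-SVP in the gas phase. The series closes with a reaction energy of -18.2 kcal/mol in electronic energy between the separate, relaxed molecules of the two sides at ωB97X-D/def2-SVP//B3LYP-D3(BJ)/def2-SVP in the gas phase.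

Now the shifts of the barrier, in the same order. Set against B3LYP-D3(BJ)/def2-SVP, B3LYP/6-31G(d)//B3LYP-D3(BJ)/def2-SVP raises the barrier, counted from the separated molecules, by 7.6 kcal/mol, both in electronic energy in the gas phase. Set against B3LYP-D3(BJ)/def2-SVP, PBE0-D3(BJ)/def2-TZVP//B3LYP-D3(BJ)/def2-SVP lowers the barrier, counted from the separated molecules, by 1.3 kcal/mol, both in electronic energy in the gas phase. Set against B3LYP-D3(BJ)/def2-SVP, ωB97X-D/def2-SVP//B3LYP-D3(BJ)/def2-SVP raises the barrier, counted from the separated molecules, by 2.3 kcal/mol, both in electronic energy in the gas phase.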